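Note to self, for rereading: one saddle point, several levels.

Start with what sits on the reacting atoms. In `C[C:1](=[O:5])[C:3](c1cccnc1)=[C:7]=[O:2]`, C1 is a ketone carbon: it carries a methyl group and the oxygen O5. Its neighbour C3 carries a pyridine ring and is double-bonded to C7, the ketene carbon, which holds O2. In `C[C:4]#[CH:6]`, the triple bond C4-C6 has a methyl group on C4 and a hydrogen on C6. The whole step as drawn is `C[C:1](=[O:5])[C:3](c1cccnc1)=[C:7]=[O:2].C[C:4]#[CH:6]>>C[c:1]1[o:5][c:4](C)[cH:6][c:7](=[O:2])[c:3]1-c1cccnc1`. As drawn, from left to right, this step is a [4+2] cycloaddition of an alpha-oxoketene with an alkyne to a 4H-pyran-4-one. Two bonds form: O5-C4 and C7-C6. So the alkyne carbon with the methyl group ends up on the ketone oxygen, and the one with the hydrogen ends up on the ketene carbon. The product has a six-membered ring with one oxygen in it. In that ring, C3 keeps the pyridine ring and stands between C1 and C7, C1 keeps its methyl group, and C7 keeps O2.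

The saddle point and the minima on both sides were optimised at B3LYP-D3(BJ)/def2-SVP, and every other level here is a single point on those geometries. Open questions for this one saddle point: how high is the barrier, and how far does the number differ from level to level?

Convention for these notes: energies are given in electronic energy at B3LYP-D3(BJ)/def2-SVP in the gas phase, unless something else is named, and a barrier is counted from the separated molecules. The shifts come first, one level at a time. Set against B3LYP-D3(BJ)/def2-SVP, B3LYP/def2-SVP//B3LYP-D3(BJ)/def2-SVP raises the barrier, counted from the separated molecules, by 6.3 kcal/mol, both in electronic energy in the gas phase. Two other basis sets come next. Set against B3LYP-D3(BJ)/def2-SVP, B3LYP-D3(BJ)/6-31G(d)//B3LYP-D3(BJ)/def2-SVP lowers the barrier, counted from the separated molecules, by 2.0 kcal/mol, both in electronic energy in the gas phase. Set against B3LYP-D3(BJ)/def2-SVP, B3LYP-D3(BJ)/def2-TZVP//B3LYP-D3(BJ)/def2-SVP raises the barrier, counted from the separated molecules, by 3.0 kcal/mol, both in electronic energy in the gas phase. A different functional closes the round. Set against B3LYP-D3(BJ)/def2-SVP, PBE0-D3(BJ)/def2-SVP//B3LYP-D3(BJ)/def2-SVP lowers the barrier, counted from the separated molecules, by 1.1 kcal/mol, both in electronic energy in the gas phase.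

Now the barriers themselves, in the same order: the barrier in electronic energy above the separated molecules in the gas phase, always with the saddle point and the minima on both sides as optimised at B3LYP-D3(BJ)/def2-SVP, comes to 14.4 kcal/mol at B3LYP-D3(BJ)/def2-SVP, 20.7 kcal/mol at B3LYP/def2-SVP, 12.4 kcal/mol at B3LYP-D3(BJ)/6-31G(d), 17.4 kcal/mol at B3LYP-D3(BJ)/def2-TZVP and 13.3 kcal/mol at PBE0-D3(BJ)/def2-SVP.

What does the whole step come to, from the separate molecules to the product, at each of these levels? The starting entry is a reaction energy in electronic energy between the separate, relaxed molecules of the two sides at B3LYP-D3(BJ)/def2-SVP in the gas phase that comes to -65.7 kcal/mol. Next comes a reaction energy in electronic energy between the separate, relaxed molecules of the two sides at B3LYP/def2-SVP//B3LYP-D3(BJ)/def2-SVP in the gas phase that comes to -59.2 kcal/mol. Then comes a reaction energy in electronic energy between the separate, relaxed molecules of the two sides at B3LYP-D3(BJ)/6-31G(d)//B3LYP-D3(BJ)/def2-SVP in the gas phase that comes to -66.8 kcal/mol. The fourth entry is a reaction energy in electronic energy between the separate, relaxed molecules of the two sides at B3LYP-D3(BJ)/def2-TZVP//B3LYP-D3(BJ)/def2-SVP in the gas phase that comes to -57.9 kcal/mol. The round ends with a reaction energy in electronic energy between the separate, relaxed molecules of the two sides at PBE0-D3(BJ)/def2-SVP//B3LYP-D3(BJ)/def2-SVP in the gas phase that comes to -73.5 kcal/mol.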